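Which groups sit on the reacting atoms? In `C[N+:2](=[CH2:6])[N-:4]C(=O)C(F)(F)F`, N2 bears the formal positive charge, a methyl group and a double bond to the methylene carbon C6, while N4 bears the formal negative charge and the trifluoroacetyl group. In `C[C:1]#[C:7]CC#N`, the triple bond joins C1, which carries a methyl group, to C7, which carries a cyanomethyl group. The product `C[N:2]1[CH2:6][C:7](CC#N)=[C:1](C)[N:4]1C(=O)C(F)(F)F` holds a five-membered ring. C6-C7 and N4-C1 are the new bonds, N2-C6 drops to a single bond, and C1 and C7 are joined by a double bond in the product.

As drawn, from left to right, this step is a 1,3-dipolar cycloaddition of an azomethine imine to an alkyne.

What could the structures alone tell us about the climb? The forecaster reasoned that the trifluoroacetyl group would pull charge out of the anionic end and leave a sluggish dipole. The forecaster judged that the alkyne would be neither strongly electron-poor nor strongly electron-rich. The forecaster thought that the methylene would insulate the cyano group. A poor electronic match between the partners would be the result, and the internal alkyne should add some cost as the new bonds form. On the energy released, the forecaster reasoned that trading pi bonds for two sigma bonds would pay. The forecaster expected a further gain from conjugation of the trifluoroacetyl group with the ring nitrogen and the new double bond.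

What has to be fixed before any height means anything? The level is ωB97M-V/def2-TZVP//B3LYP-D3(BJ)/def2-SVP in the gas phase, the energies are given in electronic energy and a barrier is counted from the separated molecules, unless something else is named. The saddle point then carries a barrier of 14.8 kcal/mol in electronic energy above the separated molecules at ωB97M-V/def2-TZVP//B3LYP-D3(BJ)/def2-SVP in the gas phase. The blind forecast of 22.0 kcal/mol for the barrier in electronic energy above the separated molecules at ωB97M-V/def2-TZVP//B3LYP-D3(BJ)/def2-SVP in the gas phase came out 7.2 kcal/mol too high.

Does that height depend on the kind of energy? Zero-point energy comes next: the barrier, counted from the separated molecules, moves by 0.9 kcal/mol when electronic energy with zero-point energy takes the place of electronic energy at B3LYP-D3(BJ)/def2-SVP in the gas phase: the two values count as about the same. Enthalpy is the following term: the barrier, counted from the separated molecules, moves by 0.4 kcal/mol when enthalpy takes the place of electronic energy at B3LYP-D3(BJ)/def2-SVP in the gas phase: the two values count as about the same. Free energy brings a barrier of 29.7 kcal/mol in free energy (harmonic, 1 atm) above the separated molecules at ωB97M-V/def2-TZVP//B3LYP-D3(BJ)/def2-SVP in the gas phase. The treatment of low modes after Grimme gives a barrier of 30.1 kcal/mol in free energy (low modes after Grimme, 1 atm) above the separated molecules at ωB97M-V/def2-TZVP//B3LYP-D3(BJ)/def2-SVP in the gas phase.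

One choice remains open. The standard state of a free energy for dissolved molecules is a reference concentration, a fixed amount of substance per litre, at which every species is counted. That reference gives a barrier of 27.8 kcal/mol in free energy (harmonic, 1 M) above the separated molecules at ωB97M-V/def2-TZVP//B3LYP-D3(BJ)/def2-SVP in the gas phase. With the low modes treated as well, the step has a barrier of 28.2 kcal/mol in free energy (low modes after Grimme, 1 M) above the separated molecules at ωB97M-V/def2-TZVP//B3LYP-D3(BJ)/def2-SVP in the gas phase.

From where should the climb be counted? The two partners can also meet in a complex, and that offers a second zero. The complex gives the step a barrier of 13.4 kcal/mol in electronic energy above the complex of the two partners at ωB97M-V/def2-TZVP//B3LYP-D3(BJ)/def2-SVP in the gas phase. Its free-energy counterpart is a barrier of 15.5 kcal/mol in free energy (harmonic, 1 atm) above the complex of the two partners at ωB97M-V/def2-TZVP//B3LYP-D3(BJ)/def2-SVP in the gas phase.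

How far apart do the two zeros lie? Counted from the complex of the two partners the barrier in electronic energy at B3LYP-D3(BJ)/def2-SVP in the gas phase is 1.8 kcal/mol higher than counted from the separated molecules. The depth of the complex is no sharp number here: in a double-zeta basis close partners borrow each other's basis functions, and that lowers both the complex and the transition state by a few kcal/mol against the separated molecules.

What remains is where the path ends.

The step has a reaction energy that comes to -61.6 kcal/mol in electronic energy between the minima at the two ends of the path at ωB97M-V/def2-TZVP//B3LYP-D3(BJ)/def2-SVP in the gas phase. The same step shows a reaction energy that comes to -60.0 kcal/mol in electronic energy between the minima at the two ends of the path at B3LYP-D3(BJ)/def2-SVP in the gas phase. The two sides have a reaction energy that comes to -60.3 kcal/mol in electronic energy between the separate, relaxed molecules of the two sides at ωB97M-V/def2-TZVP//B3LYP-D3(BJ)/def2-SVP in the gas phase. The blind forecast of -50.0 kcal/mol for the reaction energy in electronic energy between the separate, relaxed molecules of the two sides at ωB97M-V/def2-TZVP//B3LYP-D3(BJ)/def2-SVP in the gas phase came out 10.3 kcal/mol too high.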